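On seeing the two structures, the forecaster thought first of the dimethylamide group on the diazo carbon. The step as drawn is `CN(C)C(=O)[CH:6]=[N+:5]=[N-:2].C[C:3]#[C:4]CO>>CN(C)C(=O)[C@@H:6]1[N:5]=[N:2][C:3](C)=[C:4]1CO`. The step drawn here, read from left to right, is a 1,3-dipolar cycloaddition of a diazo compound to an alkyne. Partner A is `CN(C)C(=O)[CH:6]=[N+:5]=[N-:2]`, which bears N2, N5 and C6, and partner B is `C[C:3]#[C:4]CO`, which bears C3 and C4. C6 carries that dimethylamide group and a hydrogen, and it is bonded to N5, with N2 at the end of the chain. In the alkyne, C3 carries a methyl group and C4 a hydroxymethyl group. Two bonds form, C6-C4 and N2-C3, and the product as drawn has a ring of five atoms. C6-N5 drops to a single bond in that ring, and C4-C3 is a double bond there.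

The forecaster reasoned that the dimethylamide group would pull electron density out of the dipole. That loss should make the dipole a weaker nucleophile toward the alkyne. The forecaster judged that a methyl and a hydroxymethyl group would do little to lower the empty level of the alkyne. It concluded that the orbital match would be mediocre and that this match would set the height of the barrier. The forecaster assumed that C6 would be the more nucleophilic end of the dipole. It reasoned that the hydroxymethyl group would make C4 slightly more electrophilic, and it reasoned that the methyl group on C3 would get in the way at that end. From this the forecaster expected C6-C4 to be the shorter of the two forming bonds at the transition state, with N2-C3 noticeably longer. The forecaster pictured both forming bonds still stretched and both partners bent, and it concluded that the transition state would be central.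

Now to the calculation, starting from the shape of the path. The path has a single stage, and the saddle point on it carries a single imaginary frequency of 456i cm-1. The optimised structure has C6-C4 measuring 2.27 Å at the transition state; the forecast of 2.25 Å for C6-C4 was 0.02 Å too short, which counts as a hit. At the other end of the dipole, the calculation places N2-C3 measuring 2.23 Å; the forecast of 2.55 Å for N2-C3 was 0.32 Å too long. In the motion across the saddle point, C6-C4 makes up 55% of the stretching of the two forming bonds in the imaginary mode, and N2-C3 makes up 45% of the stretching of the two forming bonds in the imaginary mode. The closed ring has C6-C4 measuring 1.50 Å at the product end of the path and N2-C3 measuring 1.43 Å.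

As a measure of bonding, bond orders are Wiberg bond orders in the IAO basis and charges are IAO charges, at B3LYP-D3(BJ)/def2-SVP. How far have the bonds come at the saddle point? The bond order of C6-C4 at the transition state, 0.29, and that of N2-C3, 0.28, are about the same. The bonds already present in the two partners show a bond order of 1.26 for C6-N5 at the transition state, a bond order of 2.47 for C4-C3 and a bond order of 2.26 for N5-N2. C6-C4 has covered 29% of the way to its product bond order, and N2-C3 has covered 26% of the way to its product bond order. On average the two forming bonds stand at 27% of their change in bond order; the blind forecast that the transition state would be central does not hold: the saddle point is early.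

Does charge move between the two molecules at this point? Partner A has given up 0.07 e of charge at the transition state, and partner B has taken up 0.07 e of charge at the transition state. For the frontier orbitals, the gap from the HOMO of partner B to the LUMO of partner A at B3LYP-D3(BJ)/def2-SVP, 5.0 eV, is smaller than the gap from the HOMO of partner A to the LUMO of partner B at B3LYP-D3(BJ)/def2-SVP, 7.2 eV.

Energies come in now: unless something else is named, an energy here is an electronic energy at ωB97X-D/def2-TZVP on geometries from B3LYP-D3(BJ)/def2-SVP in the gas phase and a barrier is counted from the complex of the two partners. Bending the two partners into their saddle-point shapes has a cost, and the electronic distortion energy of partner A at B3LYP-D3(BJ)/def2-SVP in the gas phase, 24.5 kcal/mol, is larger than that of partner B, 12.9 kcal/mol. Against that cost stands an electronic interaction energy of -28.0 kcal/mol between the two distorted partners at the transition state at B3LYP-D3(BJ)/def2-SVP in the gas phase. The closed ring comes with a reaction energy of -44.1 kcal/mol between the minima at the two ends of the path, in electronic energy at ωB97X-D/def2-TZVP//B3LYP-D3(BJ)/def2-SVP in the gas phase. How high is the climb from the complex? One set of structures, the saddle point and the minima on both sides as optimised at B3LYP-D3(BJ)/def2-SVP, gives a barrier in electronic energy above the complex of the two partners in the gas phase of 23.2 kcal/mol at B3LYP-D3(BJ)/def2-SVP, 24.4 kcal/mol at B3LYP/6-31G(d), 21.8 kcal/mol at B3LYP-D3(BJ)/6-31G(d), 26.3 kcal/mol at M06-2X/def2-TZVP and 27.2 kcal/mol at ωB97X-D/def2-TZVP. The blind forecast of 24.0 kcal/mol for the barrier in electronic energy above the complex of the two partners at ωB97X-D/def2-TZVP//B3LYP-D3(BJ)/def2-SVP in the gas phase was 3.2 kcal/mol too low.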